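A: The forecaster thought of a group transfer the moment it saw `N[C:1](=O)[O:2]N[CH:3]=[O:4]` beside `N[C:1](=O)[O:4][C@@H:3]1N[O:2]1`. It pictured the carbamoyl carbon C1 handed from one oxygen to the other in a single motion, and it expected the abandoned oxygen to close a small ring in that same motion.

B: Let me read the drawings for myself. C1-O2 breaks. C1-O4 forms. C3-O2 forms, and with the nitrogen between C3 and O2 the product carries a three-membered ring. C3-O4 drops to a single bond. What did the forecaster make of the height of the climb?

A: The forecaster argued that the formyl group would have to give up its amide-type sharing with the nitrogen as C3 turned tetrahedral. It reasoned that C1 should be a reluctant migrating centre, since two oxygens would have to share it on the way. The forecaster judged the product to be costly as well, with its small ring and its weak nitrogen-oxygen bond, and it expected the step to run strongly uphill. It guessed a barrier toward the top of what closed-shell rearrangements of this kind should show.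

B: And the look of the saddle point?

A: The forecaster inferred that an uphill step should put the transition state close to the product. It expected the new bond from C1 to O4 to be the tighter of the two forming contacts, and it expected the ring-closing contact between C3 and O2 to be the more stretched one. The guess on position was a late transition state.

B: Then to the optimised geometry. Which atoms take part there?

A: The reacting atoms C1, O2, C3 and O4 make a ring of four atoms at the saddle point, and the vibrational analysis returns a single imaginary frequency of 570i cm-1. For the ring-closing contact the structure has a C3-O2 distance of 1.58 Å at the transition state.

B: How does that sit against the number put forward?

A: The forecast of 1.95 Å for C3-O2 came out 0.37 Å too long.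

B: Now the bond that carries the carbamoyl group to its new oxygen.

A: The same structure shows a C1-O4 distance of 1.93 Å. On this distance, the forecast of 1.85 Å for C1-O4 came out 0.08 Å too short, which counts as a hit.

B: And the bond being given up?

A: It starts from a C1-O2 distance of 1.39 Å at the reactant end of the path, and the saddle point has a C1-O2 distance of 1.85 Å at the transition state.

B: Lengths are one gauge. How far has each bond come in bond order? Say what you mean by the term.

A: A word on definitions: by bond order is meant the Wiberg bond order in the IAO basis, by charge the IAO charge, at B3LYP-D3(BJ)/def2-SVP. With that settled, C3-O2 has covered 62% of the way to its product bond order at the transition state, whereas C1-O4 has covered 33% of the way to its product bond order.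

B: The breaking bond?

A: C1-O2 has covered 58% of the way to its product bond order. The carbonyl bond of the formyl group takes part too, with a bond order of 1.33 for C3-O4.

B: What of the three forming and breaking bonds as a set?

A: On average the three forming and breaking bonds stand at 51% of their change in bond order. Regarding where the saddle point lies along the way, the blind forecast that the transition state would be late does not hold: the transition state is central.

B: Does the path show any pause between the bond changes?

A: The path runs in one stage.

B: That leaves the energies. State your convention before you quote any.

A: Here it is: energies are given in electronic energy at ωB97M-V/def2-TZVP//B3LYP-D3(BJ)/def2-SVP in the gas phase, unless something else is named, and a barrier is counted from the minimum at the reactant end of the path. From end to end the calculation gives a reaction energy of 24.2 kcal/mol in electronic energy between the minima at the two ends of the path at ωB97M-V/def2-TZVP//B3LYP-D3(BJ)/def2-SVP in the gas phase.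

B: And the climb itself, with other functionals on the same geometries?

A: One check returns a barrier in electronic energy above the minimum at the reactant end of the path at M06-2X/def2-TZVP//B3LYP-D3(BJ)/def2-SVP in the gas phase that comes to 71.3 kcal/mol. The reference value is a barrier in electronic energy above the minimum at the reactant end of the path at ωB97M-V/def2-TZVP//B3LYP-D3(BJ)/def2-SVP in the gas phase that comes to 68.6 kcal/mol.

B: How far off was the figure put forward from the structures alone?

A: The blind forecast of 46.0 kcal/mol for the barrier in electronic energy above the minimum at the reactant end of the path at ωB97M-V/def2-TZVP//B3LYP-D3(BJ)/def2-SVP in the gas phase came out 22.6 kcal/mol too low.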